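I read the drawing: `CC/[CH:5]=[N+:7](/C)[O-:8].C1CC1[CH:6]=[CH2:9]>>CC[C@H:5]1[N:7](C)[O:8][CH2:9][C@@H:6]1C1CC1`. C5 carries an ethyl group and a hydrogen, and it is double-bonded to N7. N7 carries a methyl group and O8, with a positive formal charge on N7 and a negative one on O8. In the other molecule, C6 carries the cyclopropyl group, and C9 is a bare methylene end.

As drawn, from left to right, this step is a 1,3-dipolar cycloaddition of a nitrone to an alkene.

Two bonds must form: C5-C6 and O8-C9. C5-N7 drops to a single bond, and C6-C9 drops to a single bond. I now have the step. At the saddle point the reacting atoms form a ring of five atoms, and the shape is endo. That saddle point and the minima on both sides were optimised at B3LYP-D3(BJ)/def2-SVP. Every other level is a single point on those geometries.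

Two questions stay open. How high is the barrier at each level? How far does each value stand from the value at the geometry's own level?

Energies are given in electronic energy at B3LYP-D3(BJ)/def2-SVP in the gas phase and a barrier is counted from the separated molecules, unless something else is named.

I begin at home, with an 11.7 kcal/mol barrier at B3LYP-D3(BJ)/def2-SVP in the gas phase, in electronic energy, above the separated molecules. Now I change the basis set alone. That step yields an 11.2 kcal/mol barrier at B3LYP-D3(BJ)/6-31G(d)//B3LYP-D3(BJ)/def2-SVP in the gas phase, in electronic energy, above the separated molecules. A further basis set yields a 16.9 kcal/mol barrier at B3LYP-D3(BJ)/def2-TZVP//B3LYP-D3(BJ)/def2-SVP in the gas phase, in electronic energy, above the separated molecules. Next I go back to the home basis set and change the functional. The calculation arrives at a 13.4 kcal/mol barrier at ωB97X-D/def2-SVP//B3LYP-D3(BJ)/def2-SVP in the gas phase, in electronic energy, above the separated molecules. My last level changes both functional and basis set, and there I find a 15.8 kcal/mol barrier at M06-2X/6-311+G(d,p)//B3LYP-D3(BJ)/def2-SVP in the gas phase, in electronic energy, above the separated molecules.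

What does the whole step release? I take the levels in the same order. At home I find a reaction energy of -26.7 kcal/mol at B3LYP-D3(BJ)/def2-SVP in the gas phase, in electronic energy, between the separate, relaxed molecules of the two sides. The next level yields a reaction energy of -28.5 kcal/mol at B3LYP-D3(BJ)/6-31G(d)//B3LYP-D3(BJ)/def2-SVP in the gas phase, in electronic energy, between the separate, relaxed molecules of the two sides. After it comes a reaction energy of -19.5 kcal/mol at B3LYP-D3(BJ)/def2-TZVP//B3LYP-D3(BJ)/def2-SVP in the gas phase, in electronic energy, between the separate, relaxed molecules of the two sides. The fourth level gives a reaction energy of -34.3 kcal/mol at ωB97X-D/def2-SVP//B3LYP-D3(BJ)/def2-SVP in the gas phase, in electronic energy, between the separate, relaxed molecules of the two sides. The fifth gives a reaction energy of -30.7 kcal/mol at M06-2X/6-311+G(d,p)//B3LYP-D3(BJ)/def2-SVP in the gas phase, in electronic energy, between the separate, relaxed molecules of the two sides.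

Now I set each barrier against the home value, in that order. I start with the basis sets: in electronic energy in the gas phase, the change from B3LYP-D3(BJ)/def2-SVP to B3LYP-D3(BJ)/6-31G(d)//B3LYP-D3(BJ)/def2-SVP moves the barrier, counted from the separated molecules, by 0.5 kcal/mol: the two values count as about the same. For the second basis set, in electronic energy in the gas phase, the change from B3LYP-D3(BJ)/def2-SVP to B3LYP-D3(BJ)/def2-TZVP//B3LYP-D3(BJ)/def2-SVP raises the barrier, counted from the separated molecules, by 5.2 kcal/mol. I turn to the other functionals. In electronic energy in the gas phase, the change from B3LYP-D3(BJ)/def2-SVP to ωB97X-D/def2-SVP//B3LYP-D3(BJ)/def2-SVP raises the barrier, counted from the separated molecules, by 1.7 kcal/mol. I close with the last level: in electronic energy in the gas phase, the change from B3LYP-D3(BJ)/def2-SVP to M06-2X/6-311+G(d,p)//B3LYP-D3(BJ)/def2-SVP raises the barrier, counted from the separated molecules, by 4.1 kcal/mol.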